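`C=C/[CH:8]=[N+:3](/C)[CH2-:1].C[C:7]#[C:2]C(F)F`

What does the group on C8 do to the ring closure of an ylide with an alkyne, when that group is a vinyl group in one member and an acetyl group in the other?

The vinyl member starts from the ylide `C=C/C=[N+](\[CH2-])C` and the alkyne `CC#CC(F)F`, and its reaction as drawn is `C=C/[CH:8]=[N+:3](/C)[CH2-:1].C[C:7]#[C:2]C(F)F>>C=C[C@H:8]1[N:3](C)[CH2:1][C:7](C)=[C:2]1C(F)F`. C8 carries the vinyl group and is double-bonded to N3. N3 bears the positive formal charge, a methyl group and the methylene end C1, which bears the negative formal charge. On the alkyne, C7 bears a methyl group and C2 a difluoromethyl group. Two bonds form, C8-C2 and C1-C7, and a ring of five atoms closes. The acetyl member starts from `[CH2-:1]/[N+:3](C)=[CH:8]\[C:9](C)=O`, where C8 carries an acetyl group through C9 in place of the vinyl group, and its alkyne is the same. The change therefore sits directly on an atom that forms a bond.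

The forecaster reasoned that the acetyl group would draw electron density out of the ylide and blunt its attack on the alkyne. It argued that this stabilisation would have to be paid back on the way to the transition state. The vinyl group should keep the ylide a good nucleophile, and it should give up less stabilisation on the way there. The forecaster expected the vinyl member to have the lower barrier and guessed a size for the gap.

Here the level is ωB97M-V/def2-TZVP//B3LYP-D3(BJ)/def2-SVP in the gas phase, energies are told in electronic energy and a barrier is measured from the complex of the two partners, save where something else is named. The blind forecast that the vinyl member would have the lower barrier holds: the barrier in electronic energy above the complex of the two partners at ωB97M-V/def2-TZVP//B3LYP-D3(BJ)/def2-SVP in the gas phase for the vinyl member, 5.5 kcal/mol, is lower than that for the acetyl member, 12.3 kcal/mol. The blind forecast of 2.5 kcal/mol for the gap by which the vinyl member would lie below the other, both barriers taken in electronic energy above the complex of the two partners at ωB97M-V/def2-TZVP//B3LYP-D3(BJ)/def2-SVP in the gas phase, came out 4.3 kcal/mol too small. Between the two members, the barrier in electronic energy above the complex of the two partners at ωB97M-V/def2-TZVP//B3LYP-D3(BJ)/def2-SVP in the gas phase of the vinyl member lies 6.8 kcal/mol below that of the acetyl member.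

What do the two transition states hold? The transition state of the acetyl member is s-cis at the carbonyl group on C8, and in the vinyl member the reacting atoms form a ring of five atoms. The charges are IAO charges and the bond orders are of Wiberg's kind, in the IAO basis, at B3LYP-D3(BJ)/def2-SVP. The transition state is early in both members, and the two members are about the same in the mean share of their change in bond order that the two forming bonds have made, the charge on C2, the charge on C7 and the synchronicity, all at the transition state.

The step ends at the ring `C=C[C@@H]1C(C(F)F)=C(C)CN1C` in the vinyl member and at the ring `CC(=O)[C@H]1C(C(F)F)=C(C)CN1C` in the acetyl member. For these two ends, the reaction energy in electronic energy between the minima at the two ends of the path at ωB97M-V/def2-TZVP//B3LYP-D3(BJ)/def2-SVP in the gas phase for the vinyl member, -76.8 kcal/mol, is lower than that for the acetyl member, -63.5 kcal/mol.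

The varied group stands at one end of the forming bond C8-C2. The question then is what each transition state holds at that end. At C8 itself, the charge on C8 at the transition state of the acetyl member, -0.18 e, is more negative than that at the transition state of the vinyl member, -0.12 e. At C1, the methylene end of the other forming bond C1-C7, the charge on C1 at the transition state of the acetyl member, -0.22 e, is more positive than that at the transition state of the vinyl member, -0.28 e.

Does the charge on C1 at the transition state go along with the barrier here?

In this pair the lower barrier in electronic energy above the complex of the two partners at ωB97M-V/def2-TZVP//B3LYP-D3(BJ)/def2-SVP in the gas phase goes with the more negative charge on C1 at the transition state.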